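A: How high is the barrier to this turn?

B: Start from the drawing: `[Cl:4][c:6]1[c:8]([cH:1]ccc1)-[c:2]1[c:3](-[c:5]2c(Cc3ccccc3)n3ccccc3n2)cn(-c2ccccc2)[n:9]1`.

A: Behind both energies and geometries stands OrbMol v2, a neural network potential.

B: The central ring is a pyrazole with a phenyl group on its ring nitrogen. C3 is bonded to C5, which belongs to an imidazopyridine, a five-membered ring fused to a six-membered ring through a shared nitrogen. The carbon beside C5 bears a benzyl group. C2 is bonded to C8 of a chlorophenyl ring.

A: What happens here is a turn around the bond that joins two aromatic rings, through the plane.

B: Around C8-C2, C3 bears an aryl ring, N9 is bare, C6 bears a chlorine and C1 bears a hydrogen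

A: Which atoms meet as the chlorophenyl ring swings round?

B: Going through the plane brings C6 past N9 and C1 past C3

A: The drawing leaves the shape open, then. How far does the ring turn on its way?

B: At the outset the twist about C8-C2 is about 30°, at the top 12°, at the finish about 50° At the top the torsion C6-C8-C2-C3 comes to -170°

A: What do the bond and the angle at C8 do along the path?

B: C8-C2 keeps the value 1.48 Å from start to end The angle C6-C8-C2 passes from 125° at the outset to 125° at the top and to 124° at the finish

A: How tight do the two passing contacts become?

B: At the top, where C6 meets N9, Cl4···N9 is down to 2.89 Å Where C1 passes C3, the nearest approach is H1···C5 at 2.30 Å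

A: And the energies?

B: The zero is the starting form, in gas-phase electronic energy, save where noted.

A: The path then takes a 2.9 kcal/mol barrier in electronic energy, alongside a free energy barrier of 3.9 kcal/mol at 298 K (low modes after Grimme).

B: The path began from one initial conformer.

A: Which form lies lower once the turn is over?

B: End minus start is 0.0 kcal/mol in electronic energy, too little to call one the lower In free energy at 298 K, end minus start is 0.3 kcal/mol

A: The potential mimics ωB97M-V in def2-TZVPD.

B: What about the opposite passage, with the chlorine-bearing side going by the other neighbour?

A: The passage with C6 facing C3 was not computed.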